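I start with the drawing: `CC(=O)/[CH:8]=[N+:6](/C)[O-:5].COC[CH:7]=[CH2:9]>>COC[C@@H:7]1[O:5][N:6](C)[C@H:8](C(C)=O)[CH2:9]1`. C8 carries an acetyl group and a hydrogen. N6 carries a methyl group and O5. On the other partner, C7 carries a methoxymethyl group and C9 is a methylene end. C8-C9 forms. O5-C7 forms. C8-N6 drops to a single bond, and C9-C7 drops to a single bond. The product has a ring of five atoms: O5, N6, C8, C9 and C7.

The step drawn here, read from left to right, is a 1,3-dipolar cycloaddition of a nitrone to an alkene.

I fix the saddle point next. There the reacting atoms form a ring of five atoms, in the exo arrangement, with the carbonyl group on C8 s-trans. The saddle point and the minima on both sides were optimised at B3LYP-D3(BJ)/def2-SVP, in gas phase. Every other level is a single point on those geometries. How high is the barrier, and how far does the number differ from level to level? I begin at home. Unless something else is named, barriers are counted from the separated molecules and given in electronic energy, in the gas phase, at B3LYP-D3(BJ)/def2-SVP. The calculation finds a 7.9 kcal/mol barrier in electronic energy above the separated molecules at B3LYP-D3(BJ)/def2-SVP in the gas phase. The two sides of the step are separated by a reaction energy of -32.0 kcal/mol in electronic energy between the separate, relaxed molecules of the two sides at B3LYP-D3(BJ)/def2-SVP in the gas phase.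

Now I remove the dispersion term and keep the basis set. What is the barrier then? This gives a 17.2 kcal/mol barrier in electronic energy above the separated molecules at B3LYP/def2-SVP//B3LYP-D3(BJ)/def2-SVP in the gas phase. For the whole step I get a reaction energy of -23.5 kcal/mol in electronic energy between the separate, relaxed molecules of the two sides at B3LYP/def2-SVP//B3LYP-D3(BJ)/def2-SVP in the gas phase. The term itself has a number of its own. At B3LYP-D3(BJ)/def2-SVP, in electronic energy, the D3(BJ) dispersion term lowers the barrier, counted from the separated molecules, by 9.3 kcal/mol.

I put the dispersion term back and turn to the basis sets, one after another. Here the step has a 6.8 kcal/mol barrier in electronic energy above the separated molecules at B3LYP-D3(BJ)/6-31G(d)//B3LYP-D3(BJ)/def2-SVP in the gas phase. Its two sides stand at a reaction energy of -33.0 kcal/mol in electronic energy between the separate, relaxed molecules of the two sides at B3LYP-D3(BJ)/6-31G(d)//B3LYP-D3(BJ)/def2-SVP in the gas phase. What is the shift against home? In electronic energy in the gas phase, the change from B3LYP-D3(BJ)/def2-SVP to B3LYP-D3(BJ)/6-31G(d)//B3LYP-D3(BJ)/def2-SVP lowers the barrier, counted from the separated molecules, by 1.1 kcal/mol.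

Then the next one. I read a 12.1 kcal/mol barrier in electronic energy above the separated molecules at B3LYP-D3(BJ)/def2-TZVP//B3LYP-D3(BJ)/def2-SVP in the gas phase. The step as a whole comes with a reaction energy of -24.1 kcal/mol in electronic energy between the separate, relaxed molecules of the two sides at B3LYP-D3(BJ)/def2-TZVP//B3LYP-D3(BJ)/def2-SVP in the gas phase. And the shift? In electronic energy in the gas phase, the change from B3LYP-D3(BJ)/def2-SVP to B3LYP-D3(BJ)/def2-TZVP//B3LYP-D3(BJ)/def2-SVP raises the barrier, counted from the separated molecules, by 4.2 kcal/mol.

Two levels remain, both with another functional. The saddle point now carries a 10.4 kcal/mol barrier in electronic energy above the separated molecules at M06-2X/6-311+G(d,p)//B3LYP-D3(BJ)/def2-SVP in the gas phase. The step ends with a reaction energy of -37.8 kcal/mol in electronic energy between the separate, relaxed molecules of the two sides at M06-2X/6-311+G(d,p)//B3LYP-D3(BJ)/def2-SVP in the gas phase. Against home, in electronic energy in the gas phase, the change from B3LYP-D3(BJ)/def2-SVP to M06-2X/6-311+G(d,p)//B3LYP-D3(BJ)/def2-SVP raises the barrier, counted from the separated molecules, by 2.5 kcal/mol.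

The last one comes now. The same saddle point has a 12.9 kcal/mol barrier in electronic energy above the separated molecules at M06-2X/def2-TZVP//B3LYP-D3(BJ)/def2-SVP in the gas phase. For the two sides I note a reaction energy of -35.2 kcal/mol in electronic energy between the separate, relaxed molecules of the two sides at M06-2X/def2-TZVP//B3LYP-D3(BJ)/def2-SVP in the gas phase. One shift is left to read. In electronic energy in the gas phase, the change from B3LYP-D3(BJ)/def2-SVP to M06-2X/def2-TZVP//B3LYP-D3(BJ)/def2-SVP raises the barrier, counted from the separated molecules, by 5.0 kcal/mol.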